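The bonds to be made in `[CH:2]#[N+:1][CH2-:3].Fc1ccccc1[C:9]#[CH:6]>>Fc1ccccc1[C:9]1=[CH:6][CH:2]=[N:1][CH2:3]1` are C2-C6 and C3-C9, and no pair of atoms bonded on the left stands apart on the right. As drawn, from left to right, this step is a 1,3-dipolar cycloaddition of a nitrile ylide to an alkyne. One molecule, `[CH:2]#[N+:1][CH2-:3]`, is a chain of three heavy atoms. N1 stands in the middle and bears the formal positive charge. At one end, C2 bears one hydrogen and is joined to N1 by a triple bond. At the other end, C3 is a methylene carbon with the formal negative charge, joined to N1 by a single bond. The other molecule, `[CH:6]#[C:9]c1ccccc1F`, is a terminal alkyne. Its C6 bears one hydrogen, and its C9 bears a benzene ring with fluorine on the ring carbon next to the point of attachment. The product, `Fc1ccccc1[C:9]1=[CH:6][CH:2]=[N:1][CH2:3]1`, holds a new five-membered ring and carries no formal charge. C6-C9, a triple bond in the alkyne, is a double bond in this ring, and the carbon-nitrogen triple bond of the ylide is a double bond too. C3 is now a methylene carbon between N1 and C9, and C9 bears the fluorophenyl ring. B3LYP-D3(BJ)/def2-SVP for energies, geometries and harmonic frequencies alike, ideal gases at 298.15 K and 1 atm each; in this class two molecules meet at the saddle point, and barriers count from the separated molecules. A Gibbs free energy of activation adds to the electronic barrier the changes in zero-point energy, thermal enthalpy and, times minus the temperature, entropy. A correction of +12.4 kcal/mol leads from this step's barrier of 4.7 kcal/mol in electronic energy to 17.1 kcal/mol in free energy. The entropy term alone comes to +11.8 kcal/mol: at the saddle point two molecules move as one unit, and free motion has turned into vibration. Among 167 steps of this class the correction runs from +11.6 kcal/mol to +13.7 kcal/mol in four cases of five, with +12.6 kcal/mol as its median; the step told here lies inside that range. A margin of 1.1 kcal/mol around the electronic barrier plus 12.6 kcal/mol took in at least four in five of these steps: keep it for a further step. The rule's answer for this step is 17.3 kcal/mol, the calculated barrier 17.1 kcal/mol; they part by 0.2 kcal/mol: inside the margin.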